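Both substrates, `[CH2:1]=[CH:4][CH2:6][S:7][C:8](=[CH2:3])SC` and `[CH2:1]=[CH:4][CH2:6][S:7][C:8](=[CH2:3])c1ccccc1`, have the same skeleton: sulfur S7 carries the allyl chain C6, C4, C1 on one side and C8 on the other, and C8 is double-bonded to the methylene carbon C3. C8 holds one further group, a methylthio group in the methylthio member and a phenyl group in the phenyl member. Nothing else differs. The methylthio case is drawn with labels as `CS[C:8]([S:7][CH2:6][CH:4]=[CH2:1])=[CH2:3]>>CS[C:8](=[S:7])[CH2:3][CH2:1][CH:4]=[CH2:6]`, and the phenyl case carries the same numbering. C3-C1 forms and S7-C6 breaks. C8-S7 and C4-C6 rise to double bonds, and C3-C8 and C1-C4 drop to single bonds. The reacting atoms form a ring of six atoms at the transition state, a boat in both members. The varied group therefore stands directly on a reacting atom of that ring.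

The forecaster reasoned that a phenyl group on C8 would conjugate with the double bond to C3 and would stabilise the starting alkene. It reasoned that this conjugation would be partly lost at the transition state. The forecaster expected the methylthio group to push electron density into C3 and to stabilise the developing thiocarbonyl at C8 through its sulfur lone pair. The forecaster judged the methylthio group to be the better donor toward the reacting centre, and it expected that member to have the lower barrier. The forecaster reasoned that both groups would conjugate and that this would limit the gap between the two barriers.

The level is ωB97M-V/def2-TZVP//B3LYP-D3(BJ)/def2-SVP in the gas phase and the energies are given in electronic energy, unless something else is named; a barrier is counted from the reactant at its lowest located minimum. The blind forecast that the methylthio member would have the lower barrier holds: the barrier in electronic energy above the reactant at its lowest located minimum at ωB97M-V/def2-TZVP//B3LYP-D3(BJ)/def2-SVP in the gas phase for the methylthio member, 28.1 kcal/mol, is lower than that for the phenyl member, 31.9 kcal/mol. On the size of the gap, the blind forecast of 3.0 kcal/mol for the gap by which the methylthio member would lie below the other, both barriers taken in electronic energy above the reactant at its lowest located minimum at ωB97M-V/def2-TZVP//B3LYP-D3(BJ)/def2-SVP in the gas phase, came out 0.8 kcal/mol too small, which counts as a hit. In the calculation, the barrier in electronic energy above the reactant at its lowest located minimum at ωB97M-V/def2-TZVP//B3LYP-D3(BJ)/def2-SVP in the gas phase of the phenyl member lies 3.8 kcal/mol above that of the methylthio member.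

The two transition states come next. The bond orders are of Wiberg's kind, in the IAO basis, at B3LYP-D3(BJ)/def2-SVP. The forming bond C3-C1 starts at C3, a neighbour of C8, and it is the bond to ask about now. The share of its change in bond order that C3-C1 has made at the transition state of the methylthio member, 34%, is smaller than that at the transition state of the phenyl member, 40%. The breaking bond S7-C6 starts at S7, the other neighbour of C8. For this bond, S7-C6 has covered 52% of the way to its product bond order at the transition state of the methylthio member, while S7-C6 has covered 57% of the way to its product bond order at the transition state of the phenyl member. Both bonds are taken up in one comparison: the mean share of their change in bond order that the two forming and breaking bonds have made at the transition state of the phenyl member, 49%, is larger than that at the transition state of the methylthio member, 43%. How evenly the two bonds change is a further question, and here the synchronicity at the transition state of the methylthio member, 0.79, and that at the transition state of the phenyl member, 0.83, are about the same. On the position along the path, the transition state is central in both members.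

The products are `[CH2:6]=[CH:4][CH2:1][CH2:3][C:8](=[S:7])SC` and `[CH2:6]=[CH:4][CH2:1][CH2:3][C:8](=[S:7])c1ccccc1`, each with S7 double-bonded to C8. For the two ends of the step, the reaction energy in electronic energy between the separate, relaxed molecules of the two sides at ωB97M-V/def2-TZVP//B3LYP-D3(BJ)/def2-SVP in the gas phase for the methylthio member, -12.3 kcal/mol, is lower than that for the phenyl member, -2.3 kcal/mol. One further pair of barriers closes the case: the barrier in electronic energy above the reactant at its lowest located minimum at B3LYP-D3(BJ)/def2-SVP in the gas phase for the methylthio member, 19.9 kcal/mol, is lower than that for the phenyl member, 23.9 kcal/mol.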